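Ring first: in `CC(=O)/[CH:1]=[N+:6](/C)[O-:8].C/[N:9]=[CH:5]/CC(F)F>>CC(=O)[C@H:1]1[N:6](C)[O:8][N:9](C)[C@@H:5]1CC(F)F` the atoms C1, N6, O8, N9 and C5 make up a ring of five. Reading the two sides against each other, C1-C5 forms and O8-N9 forms, two new bonds between the partners. C1-N6 drops to a single bond, and C5-N9 drops to a single bond. On the left N6 carries a positive formal charge and O8 a negative one; on the right the ring holds neither charge. The carbonyl group sits on C1, the difluorinated chain sits on C5, and N6 and N9 each bear a methyl group. The transition state is exo, with the carbonyl group s-trans to the reacting C1-N6 double bond.

As drawn, from left to right, this step is a 1,3-dipolar cycloaddition of a nitrone to an imine.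

This way round is one of two ways in which these two partners could add; calculation alone does not settle which way such partners take in an experiment.

So what is the barrier here? It is one saddle point, but how many numbers does it carry? Which kind of energy goes with each number, and where does the count start?

Start from the plainest case, and fix the convention for these notes: unless something else is named, an energy here is an electronic energy at ωB97M-V/def2-TZVP on geometries from B3LYP-D3(BJ)/def2-SVP in the gas phase and a barrier is counted from the separated molecules. On that footing the saddle point has a 25.3 kcal/mol barrier above the separated molecules, in electronic energy at ωB97M-V/def2-TZVP//B3LYP-D3(BJ)/def2-SVP in the gas phase.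

Now walk through the kinds of energy, one at a time. Zero-point energy is the vibrational energy that a molecule keeps even in its lowest vibrational state. With that term included, the step has a 26.3 kcal/mol barrier above the separated molecules, in electronic energy with zero-point energy at ωB97M-V/def2-TZVP//B3LYP-D3(BJ)/def2-SVP in the gas phase. Enthalpy is the next stop, and there the step has a 25.8 kcal/mol barrier above the separated molecules, in enthalpy at ωB97M-V/def2-TZVP//B3LYP-D3(BJ)/def2-SVP in the gas phase.

Free energy comes after that, with a 40.1 kcal/mol barrier above the separated molecules, in free energy (harmonic, 1 atm) at ωB97M-V/def2-TZVP//B3LYP-D3(BJ)/def2-SVP in the gas phase. A different treatment of the low modes goes with a 40.6 kcal/mol barrier above the separated molecules, in free energy (low modes after Grimme, 1 atm) at ωB97M-V/def2-TZVP//B3LYP-D3(BJ)/def2-SVP in the gas phase. The standard state is the remaining switch. For the harmonic treatment the calculation then has a 38.2 kcal/mol barrier above the separated molecules, in free energy (harmonic, 1 M) at ωB97M-V/def2-TZVP//B3LYP-D3(BJ)/def2-SVP in the gas phase. For the Grimme treatment the value to note is a 38.7 kcal/mol barrier above the separated molecules, in free energy (low modes after Grimme, 1 M) at ωB97M-V/def2-TZVP//B3LYP-D3(BJ)/def2-SVP in the gas phase.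

Every count so far began at the separated molecules. The two partners also form a complex, and that minimum at the reactant end of the path is a starting point of its own. Counted from there, the step has a 32.9 kcal/mol barrier above the complex of the two partners, in electronic energy at ωB97M-V/def2-TZVP//B3LYP-D3(BJ)/def2-SVP in the gas phase. From the same complex, the free-energy count gives a 34.3 kcal/mol barrier above the complex of the two partners, in free energy (low modes after Grimme, 1 M) at ωB97M-V/def2-TZVP//B3LYP-D3(BJ)/def2-SVP in the gas phase.

How far apart do the two zeros lie on the geometry level? Counted from the complex of the two partners the barrier in electronic energy at B3LYP-D3(BJ)/def2-SVP in the gas phase is 12.3 kcal/mol higher than counted from the separated molecules. The depth of the complex is no sharp number here: in a double-zeta basis close partners borrow each other's basis functions, and that lowers both the complex and the transition state by a few kcal/mol against the separated molecules.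

Last, where does the step lead?

The step has a 6.7 kcal/mol reaction energy between the minima at the two ends of the path, in electronic energy at ωB97M-V/def2-TZVP//B3LYP-D3(BJ)/def2-SVP in the gas phase.

The same path has a 15.8 kcal/mol reaction energy between the minima at the two ends of the path, in electronic energy at B3LYP-D3(BJ)/def2-SVP in the gas phase.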